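What barrier does the calculation give at two levels of theory for the step `O=C1C[NH:9][CH:8]1[N:1]=[C:2]=O>>O=C1C[NH:9][C:2](=O)[N:1]=[CH:8]1`, and what does that say for a next step of its class? C8 carries three groups besides N9: the isocyanate group through N1, one hydrogen and the ketone carbon of the ring. N9 bears one hydrogen and a methylene group, which links it to that ketone carbon. Sorted by what happens to the bonds, this step stands with steps that start from one molecule, from a public data set, recomputed alike, in which likewise a carbon-nitrogen bond forms, a carbon-nitrogen bond breaks, a carbon-nitrogen single bond becomes a double bond and a carbon-nitrogen double bond becomes a single bond. The class takes in which changing bonds share an atom and leaves out all else in a structure; in size the members go up to 10 non-hydrogen atoms. The reactant is a four-membered ring of three carbon atoms and one nitrogen atom. In the isocyanate group, N1 is doubly bonded to C2, and C2 is doubly bonded to the terminal oxygen. The new bond N9-C2 forms between the ring nitrogen and the central carbon of the isocyanate group, and N9-C8 breaks. C2-N1 drops to a single bond and C8-N1 rises to a double bond. At the saddle point N9, C8, N1 and C2 form a ring of four atoms. The product is a new six-membered ring. In it C2 is a carbonyl carbon bonded to N9 and N1, N9 bears C2 in place of C8, and C8 is an imine carbon with one hydrogen. The geometries come from B3LYP-D3(BJ)/def2-SVP; the barriers, electronic energies in the gas phase, count from the minimum at the reactant end of the path. 40.6 kcal/mol at M06-2X/def2-TZVP, 38.5 kcal/mol at ωB97M-V/def2-TZVP: this step's barrier moves by -2.1 kcal/mol between the two. Eight of ten of the 116 steps of its class computed alike show a move between -2.4 kcal/mol and -0.6 kcal/mol, with a median of -1.6 kcal/mol: this step lies inside that span. The rule to carry over to a next step of this class computed alike: barrier at M06-2X/def2-TZVP plus the class's median gives the barrier at ωB97M-V/def2-TZVP, within 1.0 kcal/mol for eight of ten or more of the steps counted. Taken as it is, this step's barrier at M06-2X/def2-TZVP misses the one at ωB97M-V/def2-TZVP by 2.1 kcal/mol; once the median is added the distance is 0.5 kcal/mol (the sum: 39.0 kcal/mol): within the allowance. This step is one of the 116 steps counted.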